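Start with the drawing, class: `C1CC1[S-:1].C[S:5][S:7]c1ccc(Cl)cc1>>Clc1ccc([S:7][S:1]C2CC2)cc1.C[S-:5]`. What sits on the reacting atoms? On the left, S1 bears the negative charge and a cyclopropyl group. In the other molecule, S5 carries a methyl group, S7 carries a para-chlorophenyl group, and S5 and S7 are bonded to each other. On the right, S7 is bonded to S1, and S5 bears the negative charge with its methyl group.

As drawn, from left to right, this step is a thiol-disulfide exchange, in which a thiolate attacks one sulfur of a disulfide and the other sulfur leaves as a thiolate. This calculation treats one thiolate anion and one disulfide in a continuum model of the solvent, with no explicit solvent molecule and with no thiol or added base. To keep the names straight, partner A is `[S-:1]C1CC1`, which bears S1, and partner B is `C[S:5][S:7]c1ccc(Cl)cc1`, which bears S5 and S7.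

Which bonds change? S1-S7 forms and S7-S5 breaks. That leaves you with open questions. What do these two bonds look like at the transition state? Which partner gives electrons? What does it cost to bend each partner into shape? And how high is the climb?

Take the geometry. The optimised structure has lengths of 2.48 Å for S1-S7 and 2.53 Å for S7-S5 at the transition state. For scale, the drawn ends of those bonds have S7-S5 measuring 2.16 Å at the reactant end of the path and S1-S7 measuring 2.14 Å at the product end of the path.

Lengths are one yardstick, and bond orders are another: the bond orders are of Wiberg's kind, in the IAO basis and the charges are IAO charges, at B3LYP-D3(BJ)/ma-def2-SVP (with p functions on hydrogen). How far has each bond come? You find a bond order of 0.49 for S1-S7 at the transition state beside a bond order of 0.45 for S7-S5. Against the two ends of the path, S1-S7 has covered 48% of the way to its product bond order, and S7-S5 has covered 52% of the way to its product bond order. Which of the two has got further? S7-S5 and S1-S7 are about equally far along at the transition state. And where on the path does this structure lie? The saddle point is central.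

Now the electrons. Which partner gives them? Partner A has given up 0.57 e of charge at the transition state, and partner B has taken up 0.57 e of charge at the transition state. Look at the attacking sulfur: the calculation has -0.77 e on S1 at the reactant end of the path and -0.37 e on S1 at the transition state. S5, the leaving sulfur, has -0.08 e on S5 at the reactant end of the path and -0.44 e on S5 at the transition state.

Before any energy, one convention: unless something else is named, an energy here is a free energy (harmonic, 1 M) at ωB97M-V/def2-TZVP on geometries from B3LYP-D3(BJ)/ma-def2-SVP (with p functions on hydrogen) in a conductor-like polarizable continuum model of water and a barrier is counted from the separated molecules; the geometries were optimised in that medium too. What does the bending cost each partner? The electronic distortion energy of partner A at B3LYP-D3(BJ)/ma-def2-SVP (with p functions on hydrogen) in a conductor-like polarizable continuum model of water, 0.4 kcal/mol, is smaller than that of partner B, 16.0 kcal/mol. Against that stands an electronic interaction energy of -19.5 kcal/mol between the two distorted partners at the transition state at B3LYP-D3(BJ)/ma-def2-SVP (with p functions on hydrogen) in a conductor-like polarizable continuum model of water.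

How high is the barrier, then? The calculation gives a 16.0 kcal/mol barrier at ωB97M-V/def2-TZVP//B3LYP-D3(BJ)/ma-def2-SVP (with p functions on hydrogen) in a conductor-like polarizable continuum model of water, in free energy (harmonic, 1 M), above the separated molecules. And where does the step end? It ends at a 1.9 kcal/mol reaction energy at ωB97M-V/def2-TZVP//B3LYP-D3(BJ)/ma-def2-SVP (with p functions on hydrogen) in a conductor-like polarizable continuum model of water, in free energy (harmonic, 1 M), between the separate, relaxed molecules of the two sides.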